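How far apart do the two computed barriers of `C=[CH:4][CH:2]=O.C=[C:5](C)[NH:9]N>>C=[CH:4][C:5](=C)C.N[NH:9][CH:2]=O` lie, and what can I allow for on a next step of this class?

Start with the bonds that have to change: C5-C4 forms, N9-C2 forms, C2-C4 breaks and N9-C5 breaks. By its class are meant the steps of two public data sets, computed anew, that share its pattern of bonds formed, broken and changed in order between the same elements.

Now take the two molecules as drawn. One reactant is propenal. C4 bears one hydrogen, a methylene group joined by a double bond, and C2. C2 is the aldehyde carbon: it bears one hydrogen and a doubly bonded oxygen. The other reactant is a substituted hydrazine. C5 bears a methylene group joined by a double bond, a methyl group and N9. N9 bears one hydrogen and a terminal amino group.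

Both bonds that break are single bonds as drawn, one in each reactant, and both bonds that form are single bonds too. Each reactant therefore comes apart into two fragments, and the fragments exchange partners. The two carbon-carbon double bonds, the carbon-oxygen double bond and the nitrogen-nitrogen bond appear unchanged on both sides of the equation. No hydrogen changes place in this step: each one stays on the atom that bears it in the reactants.

At the saddle point the reacting atoms C2, C4, C5 and N9 form a ring of four atoms.

The products are isoprene and a formyl hydrazine. In isoprene, C5-C4 is the new bond: C5 now bears C4 in place of N9, and the two alkene units are joined. In the formyl hydrazine, N9-C2 is the new bond: C2 now bears N9 in place of C4.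

Gas phase, electronic energies, barriers from the separated molecules; the geometries come from B3LYP-D3(BJ)/def2-SVP. This step's barrier reads 78.8 kcal/mol at M06-2X/def2-TZVP and 80.0 kcal/mol at ωB97M-V/def2-TZVP, a move by +1.2 kcal/mol. Eight of ten of the 34 steps of its class computed alike show a move between +0.6 kcal/mol and +1.8 kcal/mol, with a median of +1.3 kcal/mol: this step lies inside that span. What to allow for on a next step of this class computed alike: 0.7 kcal/mol around the barrier at M06-2X/def2-TZVP with the class's median added, as in eight of ten or more of these steps. This step's own sum, 80.1 kcal/mol, misses its barrier at ωB97M-V/def2-TZVP by 0.1 kcal/mol: within the allowance; with nothing added the two barriers lie 1.2 kcal/mol apart; this step is one of the 34 steps counted.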